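How does this bicyclic compound come apart, and what barrier belongs to that step? Start with the groups that the drawing places at the reacting atoms: `C[C@@:5]12C(C=O)=[C:3](C)[C@@H:4]([N:10]=[N:2]1)[N:6]=[N:8]2>>C[c:5]1c(C=O)[c:3](C)[cH:4][n:10][n:2]1.[N:6]#[N:8]`. As drawn, from left to right, this step is a retro-Diels-Alder loss of dinitrogen from the bicyclic adduct of an azine and an alkyne. The two bridgehead carbons are the atoms that lose nitrogen. C5 carries a methyl group and C4 carries a hydrogen. Beside C5 stands a ring carbon with a formyl group, and beside C4 stands C3 with a methyl group; these two neighbours share the carbon-carbon double bond of one bridge. Two further bridges link C5 and C4, each a pair of doubly bonded nitrogens: N2 and N10 in one, N8 and N6 in the other. C5-N8 breaks and N6-C4 breaks, and N8-N6 leaves as the triple bond of dinitrogen. What is new is a single six-membered ring with N2 and N10 adjacent in place of the bicycle: C5-N2, C4-N10 and C4-C3 gain double-bond character, and N10-N2 loses some of its own. C5 now bears N2, its methyl group and the formyl-bearing carbon; C4 bears N10, C3 and its hydrogen. On geometries from B3LYP-D3(BJ)/def2-SVP throughout: electronic energies in the gas phase, with barriers from the reactant at its lowest located minimum. -0.7 kcal/mol: by so much this step's barrier moves from B3LYP-D3(BJ)/def2-SVP, 1.5 kcal/mol, to B3LYP-D3(BJ)/def2-TZVP, 0.8 kcal/mol. Computed alike, 54 steps of its class show a median move of -0.5 kcal/mol; eight of ten moves range from -0.6 kcal/mol to -0.4 kcal/mol: this step lies under the lower end of that span. On a next step computed alike the B3LYP-D3(BJ)/def2-SVP barrier and the class's median together estimate the barrier that B3LYP-D3(BJ)/def2-TZVP would give, allowance 0.1 kcal/mol: eight of ten or more of the counted steps lay inside. Taken as it is, this step's barrier at B3LYP-D3(BJ)/def2-SVP misses the one at B3LYP-D3(BJ)/def2-TZVP by 0.7 kcal/mol; adding the median gives 1.0 kcal/mol and leaves 0.2 kcal/mol: outside the allowance. This step is itself among the 54 steps counted.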